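How high is the barrier when this substrate meets the bromoethane, and how long are the two changing bonds at the saddle point?

Good question, and let us begin with what the forecaster could see, and what not. It saw the structures and the bonds that change, and it saw no number of the calculation. You can stand in its place, so here is the reaction as drawn: `C[C@]1(Cc2c(O1)cc(C=O)c[c:7]2[O-:3])[C@@H]1CC=C(CC1)C.C[CH2:6][Br:9]>>C1(C)=CC[C@H](CC1)[C@@]1(Cc2[c:7]([O:3][CH2:6]C)cc(C=O)cc2O1)C.[Br-:9]`.

The step is a substitution of halide by an aryloxide.

The substrate carries its negative charge on O3, and O3 is bonded to the ring carbon C7. The bromoethane has Br9 on its methylene carbon C6. On the right of the arrow O3-C6 forms and C6-Br9 breaks, and the products are an ether and bromide.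

Now take the forecaster's thinking. The forecaster pictured O3 attacking C6 from the back side in one step. It reasoned that the charge on O3 would spread into the ring. It thought the formyl group would make the oxide somewhat less basic. The forecaster judged that such a stabilised oxide would be a considerably weaker nucleophile than an alkoxide. It concluded that this weakness should show in the barrier. The methyl group on C6 was thought to add some further hindrance. The forecaster reasoned that a weakly basic oxide would give a fairly central transition state. It expected C6-Br9 to be stretched and O3-C6 to be long there.

Here we leave the forecast and turn to the calculation. Barriers count from the partners' complex, in gas-phase free energy (1 atm, 298 K, low modes after Grimme), unless noted. Energies and structures were computed with the neural network potential OrbMol v2. For the height you asked about, the computation returns a 14.2 kcal/mol barrier. The blind forecast of 17.0 kcal/mol for the barrier turned out 2.8 kcal/mol too high. The barrier belongs to a single starting conformer.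

Next come the bonds at C6, and we begin with the one that breaks. The reactant has C6-Br9 of length 1.98 Å at the path's reactant end. The saddle point shows C6-Br9 at 2.41 Å in the transition state. The guess of 2.40 Å for C6-Br9 proved 0.01 Å too short.

How far have the bonds changed in that picture? GFN2-xTB provided both the charges and the Wiberg bond orders. The saddle point has C6-Br9 with a bond order of 0.54 at the transition state and O3-C6 with a bond order of 0.31. Beside them stands C7-O3 with a bond order of 1.32. On the charge, the substrate has given up charge at the saddle point, and the bromoethane has taken up charge at the transition state.

Last comes the bond that forms, the other half of your question. The product has an O3-C6 distance of 1.44 Å at the path's product end. In the saddle point we find O3-C6 of length 2.09 Å in the transition state. The forecast of 2.00 Å for O3-C6 was 0.09 Å too short. The potential was fitted to ωB97M-V with def2-TZVPD.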